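`Br[C:5]([CH:6]=[CH2:8])=[CH2:3].FC[CH:1]=[O:4]`

Only one thing differs between these two reactions: the group on C5 of the diene, a bromine atom in the bromo member and an acetoxy group in the acetoxy member. Here is the bromo reaction as drawn, `Br[C:5]([CH:6]=[CH2:8])=[CH2:3].FC[CH:1]=[O:4]>>FC[C@@H:1]1[CH2:3][C:5](Br)=[CH:6][CH2:8][O:4]1`, and here is the acetoxy reaction, `CC(=O)O[C:5]([CH:6]=[CH2:8])=[CH2:3].FC[CH:1]=[O:4]>>CC(=O)O[C:5]1=[CH:6][CH2:8][O:4][C@@H:1](CF)[CH2:3]1`.

Read the labels with me. The diene end C3 bonds to the aldehyde carbon C1, the other diene end C8 bonds to the aldehyde oxygen O4, and a ring of six atoms closes. In the drawn product C5-C6 has risen to a double bond, while C1-O4, C3-C5 and C6-C8 have each dropped to a single bond. Now find your group. C5 itself takes on no new bond, but it is bonded directly to C3, one of the atoms that does. C8 stands two bonds away from C5.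

That leaves you with two questions. What does this swap do to the barrier? And what happens at each of the new bonds?

Take the energy first, and note the convention: energies are given in electronic energy at ωB97M-V/def2-TZVP//B3LYP-D3(BJ)/def2-SVP in the gas phase and a barrier is counted from the separated molecules, unless something else is named. In the calculation, from the bromo member to the acetoxy member the barrier in electronic energy above the separated molecules at ωB97M-V/def2-TZVP//B3LYP-D3(BJ)/def2-SVP in the gas phase goes down by 2.9 kcal/mol, from 21.3 kcal/mol to 18.4 kcal/mol.

Now go to the transition states. C3 is the reacting atom bonded to C5, and the bond to look at next is C3-C1. How long is it in each member? C3-C1 at the transition state of the acetoxy member, 1.95 Å, is shorter than that bond at the transition state of the bromo member, 2.03 Å. Then move along the diene to the other new bond, C8-O4. What do you find there? C8-O4 at the transition state of the bromo member, 2.07 Å, is shorter than that bond at the transition state of the acetoxy member, 2.17 Å.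

Next you want to know how far each bond has come, and for that you need one definition: bond orders are Wiberg bond orders in the IAO basis, at B3LYP-D3(BJ)/def2-SVP. Which new bond has come further in the acetoxy member? At the transition state of the acetoxy member, C8-O4 is less advanced than C3-C1. How do the two members compare on this progress? The two members are about the same in the share of its change in bond order that C3-C1 has made and the share of its change in bond order that C8-O4 has made, all at the transition state. And where does each saddle point sit along its path? The transition state is central in both members.

Where does the step end? The reaction energy in electronic energy between the separate, relaxed molecules of the two sides at ωB97M-V/def2-TZVP//B3LYP-D3(BJ)/def2-SVP in the gas phase for the bromo member, -31.0 kcal/mol, and that for the acetoxy member, -30.9 kcal/mol, are about the same.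

Does the barrier go along with the C8-O4 distance at the transition state?

In this pair the lower barrier in electronic energy above the separated molecules at ωB97M-V/def2-TZVP//B3LYP-D3(BJ)/def2-SVP in the gas phase goes with the longer C8-O4 distance at the transition state.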